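`C[C:9]1=[C:6](Oc2ccccc2)[CH2:8]O[CH2:4]1>>C[c:9]1[c:6](Oc2ccccc2)[cH:8]o[cH:4]1.[H][H]`

`C[C:9]1=[C:6](F)[CH2:8]O[CH2:4]1>>C[c:9]1[c:6](F)[cH:8]o[cH:4]1.[H][H]`

Read from left to right, both reactions drawn here are of one class: each is a loss of dihydrogen from a five-membered ring (a 1,4-elimination across the ring).

One change separates the two structures: the group on C6 is a phenoxy group in the phenoxy member and a fluorine atom in the fluoro member. Everything else in the drawings is identical. Each reactant is a dihydrofuran, a five-membered ring made of C4, C9, C6, C8 and one oxygen, with that oxygen bonded to C4 and C8. C6 and C9 share the ring's double bond, and C9 carries a methyl group. C4 and C8 are methylene carbons; H4 is the named hydrogen on C4 and H8 the named hydrogen on C8.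

The bond changes are the same for both members. H8-H4 forms, H8-C8 breaks and C4-H4 breaks. In the drawn product, C6-C9 drops to a single bond, C8-C6 rises to a double bond and C9-C4 rises to a double bond.

The changed group sits on C6, next to C8, which gives up H8. Its own bond to C6 stays in place. The phenoxy member gives a furan with the phenoxy group on C6 and the methyl group on C9. The fluoro member gives the same furan with fluorine on C6. H8 and H4 leave as dihydrogen in each case.

The energies in both media rest on the geometries optimised in the gas phase; the two barriers have the same kind of zero: the reactant at its lowest located minimum; electronic energy and the level B3LYP-D3(BJ)/def2-SVP apply to every barrier here; gaps of 1.0 kcal/mol or less are left uncalled. For the phenoxy member the barrier in the gas phase is 51.6 kcal/mol, for the fluoro member it is 53.9 kcal/mol; the phenoxy member's is the lower by 2.3 kcal/mol. The phenoxy member's barrier stands at 51.8 kcal/mol and the fluoro member's at 54.1 kcal/mol in a conductor-like polarizable continuum model of acetonitrile, a gap of 2.3 kcal/mol with the phenoxy member as the lower. The barriers move by +0.2 kcal/mol for the phenoxy member and by +0.2 kcal/mol for the fluoro member between the gas phase and the conductor-like model of acetonitrile; the gap, the fluoro member's barrier less the phenoxy member's, stays at +2.3 kcal/mol: unchanged to the tenth. With 213 pairs of 178 reactions of this class counted, barriers move by 0.6 kcal/mol in the median, gaps by 0.1 kcal/mol, each taken without its sign; in eight of ten pairs the gap moves by 0.2 kcal/mol at most; the order that is called in the gas phase, in 60 pairs, stands in the conductor-like model of acetonitrile in 53, is turned round in none and is too close to call in 7; the count takes in this pair too. Turning to a further pair of the class, carry the gap over from the gas phase to the conductor-like model of acetonitrile unchanged and allow 0.2 kcal/mol, which covers eight cases of ten; the barriers themselves move at least twice as far: 0.6 kcal/mol in the median against 0.1 kcal/mol; the 0.2 kcal/mol comes from the spread of the gaps' moves and says nothing of the error of the continuum model. This pair's gap moves by 0.0 kcal/mol, within the allowance of 0.2 kcal/mol; the order of the two holds, with the phenoxy member the lower in the gas phase as in the conductor-like model of acetonitrile.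

How often such an estimate holds was counted on some computed cases of the class; for further cases it may hold less often.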